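At the reactant end of the path, before any bond has started to change, the atoms belong to two partners, and the reaction as drawn is `CCC[C:8]#[N+:5][S-:6].COC(=O)O[CH:2]=[CH2:1]>>CCC[C:8]1=[N:5][S:6][C@@H:2](OC(=O)OC)[CH2:1]1`. The step drawn here, read from left to right, is a 1,3-dipolar cycloaddition of a nitrile sulfide to an alkene.

One partner, `CCC[C:8]#[N+:5][S-:6]`, ends in a linear-drawn chain of three reacting atoms: C8 is joined to N5 by a triple bond, and N5 is joined to S6. The drawing places a formal positive charge on N5 and a formal negative charge on S6. C8 bears a propyl group and no hydrogen, while S6 is terminal and bears no further group. The other partner, `COC(=O)O[CH:2]=[CH2:1]`, has its reacting atoms in the double bond C1-C2. C1 is a methylene end with two hydrogens and no other group. C2 bears one hydrogen and a methyl carbonate group, attached through an oxygen atom, so an oxygen sits directly on this reacting carbon. The carbonyl carbon of that group carries the second single-bonded oxygen, and this oxygen carries the methyl group.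

Two new bonds are needed to reach the product. C8-C1 forms and joins the propyl-bearing carbon to the methylene end. S6-C2 forms and joins the terminal sulfur to the carbon that bears the methyl carbonate group. Two bonds between the reacting atoms change their order: C8-N5 drops from a triple to a double bond, and C1-C2 drops to a single bond. No bond breaks as drawn, and the formal charges on N5 and S6 are gone from the product.

The product `CCC[C:8]1=[N:5][S:6][C@@H:2](OC(=O)OC)[CH2:1]1` contains a five-membered ring. Its ring atoms run from C8 to N5, on to S6, then to C2 and C1, and back to C8. In that ring C8 keeps the propyl group and N5 carries no group at all. C1 is now a methylene unit lying between C8 and C2. C2 has become a stereocentre bearing hydrogen, the methyl carbonate oxygen, S6 and C1, and it is drawn as one configuration. A path followed from the saddle point leads down to both ends, the partners on one side and this product on the other.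

At B3LYP-D3(BJ)/def2-SVP in the gas phase: electronic energies, counted from the complex of the two partners; a bond's progress is the share made of its change in Wiberg bond order between the path's two ends. 12.0 kcal/mol is the barrier, -36.4 kcal/mol the reaction energy. The saddle point in numbers: C8-C1 2.18 Å (bond order 0.31) and S6-C2 2.79 Å (bond order 0.24). There the two forming bonds have come 28% of their way on the mean; in its class, 410 steps computed alike, the median is 27% and eight of ten lie between 22% and 32%: this step lies inside that span. Halved at the median of their reaction energies, -33.6 kcal/mol, these steps show a median of 26% at the saddle points of the more downhill half and of 29% in the other half: in this class the bonds have come less far at the saddle points of the more downhill steps; this step is of the more downhill half. Beside two other classes computed alike, from the most downhill on, each with its median reaction energy and the median of how far the bonds have come at its saddle points: this step's class, 410 steps: -33.6 kcal/mol, 27%; a 1,3-dipolar cycloaddition of a nitrone to an alkene, 415 steps: -20.9 kcal/mol, 39%; a retro-Diels-Alder loss of an alkyne from a 7-oxanorbornadiene to a furan, 90 steps: +11.2 kcal/mol, 60%. On a next step of this step's class allow for 5 points to either side of the class's median: eight of ten or more of its steps lie within that; less far the more downhill that next step is. This step's reaction energy is better taken from ωB97M-V/def2-TZVP, which on the same geometries gives -45.7 kcal/mol. At ωB97M-V/def2-TZVP the median reaction energy for this step's class would be about -44 kcal/mol in place of -33.6 kcal/mol.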